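What comes to mind first on seeing `[N-:7]=[N+:1]=[O:8].C[C:5]#[C:4]Cc1ccccc1>>C[c:5]1[n:7][n:1][o:8][c:4]1Cc1ccccc1`? The forecaster thought of the chain N7, N1, O8 before anything else, and it reasoned that this chain would be a weak, poorly polarizable dipole. As drawn, from left to right, this step is a 1,3-dipolar cycloaddition of nitrous oxide to an alkyne. Partner A is `[N-:7]=[N+:1]=[O:8]`, which bears N1, N7 and O8, and partner B is `C[C:5]#[C:4]Cc1ccccc1`, which bears C4 and C5.

What can be read off the drawing? N1 stands in the middle of partner A, with N7 at one end and O8 at the other. Partner B carries a methyl group on C5 and a benzyl group on C4. Two bonds must form, O8-C4 and N7-C5. The product `C[c:5]1[n:7][n:1][o:8][c:4]1Cc1ccccc1` has a ring of five atoms: C4, C5, N7, N1 and O8. Three things have to be known about this step: the height of its barrier, the lengths of the two forming bonds at the transition state, and where on the path that point lies.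

The forecaster reasoned that the weakness of the dipole should weigh on the barrier. It judged both alkyl groups to be weakly donating. The forecaster reasoned that N7 would be the more nucleophilic end of the chain, a premise that is probably mistaken, since in nitrous oxide the oxygen normally has that role. On that premise, the oxygen end was thought to be reluctant to engage. The forecaster expected the carbon-nitrogen bond to be somewhat more advanced than the carbon-oxygen bond. The benzyl group was thought to lengthen the oxygen-carbon contact slightly. The forecaster reasoned that a strongly exothermic ring closure should reach its transition state early. The alkyne should still be mostly intact there, and the new bonds should still be long against their final values. The forecaster concluded with one figure for the barrier and one length for each forming bond.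

That is reasoning from drawings, and each part of it needs a test. Is there a genuine saddle point between the two sides? The optimised structure has a single imaginary frequency of 455i cm-1. Which atoms carry that motion? Of the stretching of the two forming bonds in the imaginary mode, N7-C5 makes up 63%, and of the stretching of the two forming bonds in the imaginary mode, O8-C4 makes up 37%. How do the bonds change along the path? Along the path the bonds change in one stage.

Now the contacts themselves, beginning with the nitrogen end. The saddle point has N7-C5 at 2.05 Å at the transition state. The forecast of 2.05 Å for N7-C5 is exactly the calculated value and counts as a hit. At the oxygen end, the same structure has O8-C4 at 2.18 Å. The forecast of 2.25 Å for O8-C4 is 0.07 Å longer than the calculated value and counts as a hit. For scale, the finished ring has N7-C5 at 1.38 Å at the product end of the path and O8-C4 at 1.34 Å.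

Bonding needs a measure of its own: the charges are IAO charges and the bond orders are of Wiberg's kind, in the IAO basis, at B3LYP-D3(BJ)/def2-SVP. The forming bonds show N7-C5 with a bond order of 0.36 at the transition state and O8-C4 with a bond order of 0.26. The other bonds of the ring show C4-C5 with a bond order of 2.41, N1-N7 with a bond order of 2.13 and O8-N1 with a bond order of 1.42. What do the forming bonds come to as a share of their whole change? N7-C5 stands at 29% of its change in bond order, and O8-C4 stands at 22% of its change in bond order. The two forming bonds have made 26% of their change in bond order on average. The blind forecast that the transition state would be early holds: the transition state is early.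

Does charge pass between the partners on the way up? Partner B has given up 0.13 e of charge at the transition state, and partner A has taken up 0.13 e of charge at the transition state. Which frontier orbitals face each other across the smaller gap? Partner B offers the HOMO of partner B at -6.6 eV at B3LYP-D3(BJ)/def2-SVP, and partner A offers the LUMO of partner A at -0.5 eV at B3LYP-D3(BJ)/def2-SVP. The gap from the HOMO of partner B to the LUMO of partner A at B3LYP-D3(BJ)/def2-SVP, 6.1 eV, is smaller than the gap from the HOMO of partner A to the LUMO of partner B at B3LYP-D3(BJ)/def2-SVP, 9.1 eV.

Energies come next, and their terms have to be fixed: the level is ωB97M-V/def2-TZVP//B3LYP-D3(BJ)/def2-SVP in the gas phase, the energies are given in electronic energy with zero-point energy and a barrier is counted from the separated molecules, unless something else is named. What does it cost to bring each partner into its shape at the saddle point? The electronic distortion energy of partner A at B3LYP-D3(BJ)/def2-SVP in the gas phase, 29.8 kcal/mol, is larger than that of partner B, 10.7 kcal/mol. Against that cost stands an electronic interaction energy of -17.2 kcal/mol between the two distorted partners at the transition state at B3LYP-D3(BJ)/def2-SVP in the gas phase. The 29.8 kcal/mol of electronic energy to distort partner A, the 10.7 kcal/mol of electronic energy to distort partner B and the electronic interaction energy of -17.2 kcal/mol between them add up to the barrier of 23.3 kcal/mol in electronic energy above the separated molecules at B3LYP-D3(BJ)/def2-SVP in the gas phase.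

What does the whole step release? The two ends of the path are separated by a -42.8 kcal/mol reaction energy at ωB97M-V/def2-TZVP//B3LYP-D3(BJ)/def2-SVP in the gas phase, in electronic energy with zero-point energy, between the separate, relaxed molecules of the two sides.

One question remains open, the height of the barrier itself. The calculation gives a 29.3 kcal/mol barrier at ωB97M-V/def2-TZVP//B3LYP-D3(BJ)/def2-SVP in the gas phase, in electronic energy with zero-point energy, above the separated molecules. The blind forecast of 33.0 kcal/mol for the barrier in electronic energy with zero-point energy above the separated molecules at ωB97M-V/def2-TZVP//B3LYP-D3(BJ)/def2-SVP in the gas phase lies 3.7 kcal/mol over the calculated value.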